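A: The forecaster thought the step would be demanding the moment it saw the two structures.

B: Which structures?

A: Left to right: `N#Cc1cccc([C:7]([C:4]2=[C:2]([CH3:8])CCC2)=[O:3])c1>>N#Cc1cccc(/[C:7](=[C:4]2\CCC[C:2]2=[CH2:8])[OH:3])c1`.

As drawn, from left to right, this step is a [1,5] sigmatropic shift of hydrogen from a methyl group, cis to the carbonyl group, to the oxygen of an enone or enal, giving a dienol.

B: Read the left side for me. What is attached to what?

A: A five-membered carbon ring holds the double bond C2-C4. C2 carries the methyl carbon C8. C4 carries the carbonyl carbon C7, which bears O3 and an aryl ring with a cyano group.

B: And the right side?

A: The same ring now has C8 as an exocyclic methylene on C2, and O3 bears the former H8. The H8-O3 bond forms and the H8-C8 bond breaks. C8-C2 rises to a double bond and C2-C4 drops to a single bond. C4-C7 rises to a double bond and C7-O3 drops to a single bond. The aryl ring and the cyano group stay as drawn.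

B: What did the forecaster make of the aryl ring?

A: The forecaster judged that it would stabilize both ends comparably. It reasoned that the ring would be too remote to change the barrier much, but was mistaken in calling it remote: the ring is bonded directly to the carbonyl carbon C7.

B: Does the five-membered ring help?

A: The forecaster thought the ring would spare any conformational penalty. It still expected a demanding barrier, since the hydrogen would have to bridge a carbon and an oxygen with both partial bonds stretched.

B: And the look of the transition state?

A: The forecaster reasoned that a dienol should lie uphill of its ketone tautomer. It inferred that the transition state would resemble the dienol and be late. It expected H8-C8 to be stretched beyond a normal bond and H8-O3 to be the shorter of the two partial bonds.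

B: Good, now the calculation. On what terms do we read it?

A: The setting, unless another is named: free energy (harmonic, 1 atm), ωB97M-V/def2-TZVP//B3LYP-D3(BJ)/def2-SVP, the gas phase, with a barrier measured from the minimum at the reactant end of the path.

B: How high is the climb?

A: Level after level on the same structures (the saddle point and the minima on both sides, from B3LYP-D3(BJ)/def2-SVP), the barrier in free energy (harmonic, 1 atm) above the minimum at the reactant end of the path in the gas phase reads 26.4 kcal/mol at B3LYP-D3(BJ)/def2-SVP, 29.0 kcal/mol at M06-2X/def2-TZVP, 25.6 kcal/mol at PBE0-D3(BJ)/def2-TZVP, 30.1 kcal/mol at ωB97X-D/def2-TZVP and 29.9 kcal/mol at ωB97M-V/def2-TZVP.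

The blind forecast of 37.0 kcal/mol for the barrier in free energy (harmonic, 1 atm) above the minimum at the reactant end of the path at ωB97M-V/def2-TZVP//B3LYP-D3(BJ)/def2-SVP in the gas phase proved 7.1 kcal/mol too high.

B: And where does the path end?

A: The computed path closes with a reaction energy of 14.2 kcal/mol at ωB97M-V/def2-TZVP//B3LYP-D3(BJ)/def2-SVP in the gas phase, in free energy (harmonic, 1 atm), between the minima at the two ends of the path.

B: Now the saddle point itself. What happens on the carbon side?

A: The optimised structures have H8-C8 at 1.10 Å at the reactant end of the path and H8-C8 at 1.39 Å at the transition state.

The forecast of 1.42 Å for H8-C8 proved 0.03 Å too long, which counts as a hit.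

B: And on the oxygen side?

A: There the geometry has H8-O3 at 1.24 Å.

The forecast of 1.24 Å for H8-O3 proved exactly right, which counts as a hit.

The end point of that bond comes with H8-O3 at 0.97 Å at the product end of the path.

B: What do the electrons say about those two contacts?

A: The charges are IAO charges and the bond orders are of Wiberg's kind, in the IAO basis, at B3LYP-D3(BJ)/def2-SVP. The migrating hydrogen shares a bond order of 0.42 for H8-O3 at the transition state and a bond order of 0.43 for H8-C8.

B: And the heavy atoms between C8 and O3?

A: The carbon atoms show a bond order of 1.37 for C8-C2, a bond order of 1.34 for C4-C7 and a bond order of 1.36 for C2-C4. The carbonyl end shows a bond order of 1.37 for C7-O3.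

B: What about the charges on the three atoms around the hydrogen transfer?

A: H8 carries a charge of 0.16 e on H8 at the reactant end of the path, then a charge of 0.27 e on H8 at the transition state. C8 carries a charge of -0.40 e on C8 at the reactant end of the path, then a charge of -0.46 e on C8 at the transition state. O3 carries a charge of -0.43 e on O3 at the reactant end of the path, then a charge of -0.44 e on O3 at the transition state.

B: How far has each of the two bonds to hydrogen come?

A: H8-C8 has covered 56% of the way to its product bond order, and H8-O3 has covered 52% of the way to its product bond order.

B: And the pair as a whole?

A: The two forming and breaking bonds have made 54% of their change in bond order on average.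

B: Do the two stand level?

A: At the transition state, H8-C8 and H8-O3 are about equally far along.

B: How many stages are there?

A: The path has a single stage.

B: And where on that path does the saddle point lie?

A: The blind forecast that the transition state would be late does not hold: the transition state is central.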